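`Clc1ccc([C:2](=[CH2:7])[N-:1][N+:3]#[C:4]c2ccccc2)cc1`

A phenyl group sits on C4 and a para-chlorophenyl group on C2 in the reaction as drawn: `Clc1ccc([C:2](=[CH2:7])[N-:1][N+:3]#[C:4]c2ccccc2)cc1>>Clc1ccc([C:2]2=[N:1][N:3]=[C:4](c3ccccc3)[CH2:7]2)cc1`. As drawn, from left to right, this step is a 1,5-electrocyclisation of an N-vinyl nitrile imine.

What is the molecule on the left? It is an open chain of five atoms. C7 is a methylene end, double-bonded to C2, and C2 also carries N1. N1 bears a formal negative charge and is joined to N3, which bears a formal positive charge. N3 is triply bonded to C4, the other end of the chain. The two charges cancel, and the molecule is neutral overall.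

What is the molecule on the right? It is a ring of five atoms in which the two nitrogens are neighbours. The methylene carbon C7 stands between the ring carbons C2 and C4, and no ring atom bears a formal charge.

Which bonds are new, and which are gone? One bond is new: C4-C7 forms and joins the two ends of the chain. No bond of the reactant is gone outright. C2-C7 drops to a single bond, N1-C2 rises to a double bond, and C4-N3 drops from a triple to a double bond.

What does each atom of the new bond bring to it? C7 brings two hydrogens and no other group. C4 brings its phenyl group and bears no hydrogen, on either side of the arrow.

By reaction energy is meant the difference between the reactant and the product, each at its lowest located minimum; electronic energies in the gas phase are used throughout; both levels are run on one set of geometries, from B3LYP-D3(BJ)/def2-SVP. From B3LYP-D3(BJ)/def2-SVP to ωB97M-V/def2-TZVP this step's reaction energy goes from -42.2 kcal/mol to -52.5 kcal/mol: a shift of -10.3 kcal/mol. Among the 133 steps counted for this class, the median shift is -11.2 kcal/mol, with eight of ten between -12.4 kcal/mol and -10.3 kcal/mol; this step, one of those counted, lies at the upper end of that span. With a further step of this class in hand, its reaction energy at B3LYP-D3(BJ)/def2-SVP less 11.2 kcal/mol stands for the one at ωB97M-V/def2-TZVP, give or take 1.2 kcal/mol, that span's farthest reach from its median; what the margin covers is the shift's spread among the counted steps, not the error of either level. This step by the rule: -42.2 kcal/mol less 11.2 kcal/mol comes to -53.4 kcal/mol; the calculation at ωB97M-V/def2-TZVP has -52.5 kcal/mol, a gap of 0.9 kcal/mol, inside the margin.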